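`CC(=O)[N-:2][N+:1](C)=[CH2:8].N#C[CH:9]=[CH2:4]`

Two new bonds have to be made: C8-C4 forms and N2-C9 forms. No bond of either partner is broken outright. The first partner is `CC(=O)[N-:2][N+:1](C)=[CH2:8]`, in which C8 is a methylene end doubly bonded to N1, N1 carries the formal positive charge and a methyl group, and N2 carries the formal negative charge and an acetyl group. The second partner is `N#C[CH:9]=[CH2:4]`, where C4 is the methylene end of the alkene and C9 bears the cyano group.

What do the drawn structures say about the old double bonds? C8-N1 drops to a single bond, and C4-C9 drops to a single bond. The atoms N1, N2, C9, C4 and C8 end up linked in a ring, and the product is `CC(=O)N1[C@@H](C#N)CCN1C`, with the cyano group on the carbon next to the acylated nitrogen.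

Which approach of the two partners was located? The saddle point is the exo one, and its geometry, like those of the minima on both sides, was optimised at B3LYP-D3(BJ)/def2-SVP in the gas phase.

How high is the barrier, and how much does the answer depend on the level at which the energy is evaluated on these structures? A convention is needed before any energy is named: barriers are counted from the separated molecules; unless something else is named they are given in electronic energy, in the gas phase, at B3LYP-D3(BJ)/def2-SVP.

What does the geometry's own level say? For this step the calculation finds a barrier in electronic energy above the separated molecules at B3LYP-D3(BJ)/def2-SVP in the gas phase that comes to 2.9 kcal/mol.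

What do the two other levels say? Single points give a barrier in electronic energy above the separated molecules at B3LYP/6-31G(d)//B3LYP-D3(BJ)/def2-SVP in the gas phase that comes to 11.3 kcal/mol. With the dispersion-corrected level in the same basis set there is a barrier in electronic energy above the separated molecules at B3LYP-D3(BJ)/6-31G(d)//B3LYP-D3(BJ)/def2-SVP in the gas phase that comes to 2.9 kcal/mol.

Where does the product lie? At the geometry's own level the step has a reaction energy of -42.1 kcal/mol in electronic energy between the separate, relaxed molecules of the two sides at B3LYP-D3(BJ)/def2-SVP in the gas phase. The second level yields a reaction energy of -33.8 kcal/mol in electronic energy between the separate, relaxed molecules of the two sides at B3LYP/6-31G(d)//B3LYP-D3(BJ)/def2-SVP in the gas phase. The third comes with a reaction energy of -41.9 kcal/mol in electronic energy between the separate, relaxed molecules of the two sides at B3LYP-D3(BJ)/6-31G(d)//B3LYP-D3(BJ)/def2-SVP in the gas phase.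

How do the barriers stand against the geometry's own level? Set against B3LYP-D3(BJ)/def2-SVP, B3LYP/6-31G(d)//B3LYP-D3(BJ)/def2-SVP raises the barrier, counted from the separated molecules, by 8.4 kcal/mol, both in electronic energy in the gas phase. Set against B3LYP-D3(BJ)/def2-SVP, B3LYP-D3(BJ)/6-31G(d)//B3LYP-D3(BJ)/def2-SVP moves the barrier, counted from the separated molecules, by 0.1 kcal/mol, which counts as about the same, both in electronic energy in the gas phase.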